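Question: for the fragmentation `C[C:2](=O)[C:3](C)(C)[CH2:8][OH:7]>>C[C:3](C)=[CH2:8].C[C:2](=O)[OH:7]`, what does a forecast made from the structures alone say about the barrier, the breaking bonds and the position of the transition state, and how does each item stand against the calculation?

The forecaster could see the drawn structures, the list of bonds that change, the level and the medium. It could see no energy, no distance and no bond order. The structures themselves say this. The reactant `C[C:2](=O)[C:3](C)(C)[CH2:8][OH:7]` carries an acetyl group on C3, which also bears two methyl groups and the methylene carbon C8, and C8 holds the hydroxyl oxygen O7. The products are `[CH2:8]=[C:3](C)C` and `C[C:2](=O)[OH:7]`. Between the two drawings C2-O7 forms, C3-C2 breaks, C8-O7 breaks, and C3-C8 rises to a double bond. The four reacting atoms C2, C3, C8 and O7 make a ring of four at the saddle point. The hydrogen on O7 is bonded to O7 on both sides of the equation.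

The forecaster reasoned that the two methyl groups on C3 would stabilise the developing alkene and so would help the carbon-carbon cleavage. It reasoned that the carbonyl group should make C2 a willing acceptor for the incoming oxygen. Against this, the forecaster argued that a four-membered cyclic arrangement would force the oxygen to approach at an unfavourable angle, and that two sigma bonds would break while only one would form. The forecaster held that no solvent would assist in the gas phase. The forecaster concluded that the barrier would be high despite the substitution on C3. For the geometry it expected the two breaking bonds to be stretched to roughly the same degree, with the carbon-carbon one expected to be somewhat more stretched. The forecaster thought that the carbonyl carbon would let go readily once oxygen approached. Bond making and bond breaking were expected to be synchronised, and the forecaster inferred that the transition state should be central.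

Now the geometry of the calculation. The saddle point shows C2-O7 at 1.68 Å and C3-C2 at 1.95 Å and C8-O7 at 1.95 Å at the transition state. For what follows, the charges are IAO charges and the bond orders are of Wiberg's kind, in the IAO basis, at B3LYP-D3(BJ)/def2-SVP on the data set's geometries. The two breaking bonds can be set side by side: the bond order of C3-C2 at the transition state, 0.47, is larger than that of C8-O7, 0.40. The guess that the carbon-carbon bond would be somewhat more stretched than the carbon-oxygen one did not hold. The calculation gives a bond order of 0.59 for C2-O7 at the transition state and a bond order of 1.29 for C3-C8. On how far the bonds have come: on average the three forming and breaking bonds stand at 55% of their change in bond order. The calculation also gives a synchronicity of 0.95 at the transition state.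

The energies need a convention: barriers are counted from the reactant as the data set optimised it on its own; unless something else is named they are given in electronic energy, in the gas phase, at B3LYP-D3/TZVP. The energies are the RGD1 data set's own, at B3LYP-D3/TZVP; the set assigned the saddle point to this reaction with a trained classifier and reports no path followed from it at a DFT level; bond orders and charges are ours, at B3LYP-D3(BJ)/def2-SVP on the data set's geometries. The calculation gives a barrier of 61.1 kcal/mol in electronic energy at B3LYP-D3/TZVP in the gas phase (above the reactant as the data set optimised it on its own). For the two sides of the equation it gives a reaction energy of 6.3 kcal/mol in electronic energy at B3LYP-D3/TZVP in the gas phase (between the molecules of the two sides, each as the data set optimised it on its own). For the back reaction it gives a 54.8 kcal/mol reverse barrier in electronic energy at B3LYP-D3/TZVP in the gas phase (above the separate products, each as the data set optimised it on its own).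

The verdicts come item by item. On the carbon-carbon bond: the blind forecast of 2.10 Å for C3-C2 at the transition state came out 0.15 Å too long, which counts as a hit. On the carbon-oxygen bond that breaks: the forecast of 1.95 Å for C8-O7 came out exactly right, which counts as a hit. On the position of the saddle point: the blind forecast that the transition state would be central holds: the transition state is central. On the height: the blind forecast of 58.0 kcal/mol for the barrier in electronic energy at B3LYP-D3/TZVP in the gas phase (above the reactant as the data set optimised it on its own) came out 3.1 kcal/mol too low.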